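Bonds to make and break, by label, in `N[c:5]1[n:2][nH][c:1](N)[c:8]1N>>N[C:5]1=[C:8](N)[C@:1]2(N)N[N:2]12`: C1-N2 is the one to make, and the others to sort out, C1-C8, C5-C8 and C5-N2, change order. In this step a carbon-nitrogen bond forms, an aromatic carbon-carbon bond becomes a double bond, an aromatic carbon-carbon bond becomes a single bond, two aromatic carbon-nitrogen bonds become single bonds and an aromatic nitrogen-nitrogen bond becomes a single bond; the steps of its class, steps that start from one molecule, taken from two public data sets and computed anew, all share this pattern of bonds between the same elements. Of a structure only the changing bonds, and which of them have an atom in common, decide on membership; 10 non-hydrogen atoms is the largest member's size. Note to self, the reactant first: it's a pyrazole, a five-membered ring running C5, N2, the nitrogen that carries hydrogen, C1, C8 and back to C5. An amino group stands on each of its three ring carbons, C1, C5 and C8. N2 carries no hydrogen and no substituent. Its ring neighbours are C5 and the hydrogen-bearing nitrogen, and that same nitrogen links it to C1. The new C1-N2 bond closes across the ring. C1-C8 drops to a single bond. C5-N2 drops to a single bond. C5-C8 rises to a double bond. The product is bicyclic: a three-membered ring of C1, N2 and the hydrogen-bearing nitrogen, and a four-membered ring of C1, N2, C5 and C8, the two sharing the C1-N2 bond. C1 is now a stereocentre with four single bonds: to its amino group, to C8, to N2 and to the hydrogen-bearing nitrogen. N2 now bears three single bonds, to C1, C5 and that nitrogen. Geometries from B3LYP-D3(BJ)/def2-SVP; on them electronic energies in the gas phase, barriers from the minimum at the reactant end of the path. -1.7 kcal/mol: by so much this step's barrier moves from M06-2X/def2-TZVP, 81.4 kcal/mol, to ωB97M-V/def2-TZVP, 79.7 kcal/mol. The class's own record, 55 steps computed alike: a median move of -2.1 kcal/mol, eight of ten from -2.4 kcal/mol to -1.7 kcal/mol: this step lies at the upper edge of that span. The barrier at ωB97M-V/def2-TZVP of a next step computed alike is estimated by its barrier at M06-2X/def2-TZVP with the class's median added, give or take 0.4 kcal/mol: eight of ten or more of the counted steps lay inside. With nothing added this step's barriers at M06-2X/def2-TZVP and at ωB97M-V/def2-TZVP lie 1.7 kcal/mol apart; the class's median added gives a sum of 79.3 kcal/mol, 0.4 kcal/mol away: within the allowance. This step is one of the 55 steps counted.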